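Start with the groups on the reacting atoms, and read them straight off the drawing: `C[CH2:7][C:1][N:9](C)C>>C/[CH:7]=[CH:1]/[N:9](C)C`.

The step drawn here, read from left to right, is a 1,2-shift of hydrogen in a singlet carbene.

Which atom is the carbene carbon? It is C1, drawn on the left with two bonds and no hydrogen. Those two bonds run to C7 and to N9. What is N9? It is the nitrogen of a dimethylamino group: it carries two methyl groups and C1, three single bonds in all, and no hydrogen. And C7? It is the methylene carbon of an ethyl group: it carries a methyl group, C1 and two hydrogens, and one of those hydrogens will be called H7. The reactant `CC[C]N(C)C` is therefore a carbene with an ethyl group and a dimethylamino group on the same carbon. You will find no formal charge and no ring in it.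

Now count the atoms on each side, and you get five carbons, one nitrogen and eleven hydrogens: the two structures are isomers. What, then, has changed between them? Follow H7. On the left it is bonded to C7, and on the right it is bonded to C1. The bond H7-C7 breaks, and the new bond H7-C1 forms. C7-C1, a single bond on the left, rises to a double bond. And C1-N9? You see it drawn as a single bond on both sides.

The product `C/[CH:7]=[CH:1]/[N:9](C)C` has a new double bond between C7 and C1, and C1 now bears the former H7 next to N9. The methyl group on C7 and the dimethylamino group on C1 are drawn on opposite sides of that double bond.

B3LYP-D3(BJ)/def2-SVP for energies, geometries and harmonic frequencies alike, an ideal gas at 298.15 K and 1 atm; in this class one molecule passes through the saddle point, and barriers count from the reactant at its lowest located minimum. The Gibbs free energy of activation is the electronic barrier plus the changes in zero-point energy and thermal enthalpy, plus the entropy term, which is minus the temperature times the change in entropy. 28.2 kcal/mol in electronic energy, 26.4 kcal/mol in free energy: a correction of -1.8 kcal/mol. 117 reactions of the class are counted: their median correction is -1.6 kcal/mol, and four of five run from -2.6 kcal/mol to -0.8 kcal/mol; here it lies inside that range. Taking 1.6 kcal/mol off the electronic barrier of each of these reactions gave the one in free energy to within 1.0 kcal/mol in at least four cases in five: the margin to keep. What the median correction gives here, 26.6 kcal/mol, misses the computed 26.4 kcal/mol by 0.2 kcal/mol: inside the margin.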